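`C[C@H:4]([OH:8])[C:2](O)(O)[O:6]O`

C2-O8 and C4-O6 to make, C2-O6 and C4-O8 to break: `C[C@H:4]([OH:8])[C:2](O)(O)[O:6]O>>C[C@@H:4]([O:6]O)[C:2](O)(O)[OH:8]`. A class here gathers steps in which the same bonds change; in this step two carbon-oxygen bonds form and two carbon-oxygen bonds break; its fellow members are steps that start from one molecule, from two public data sets, recomputed here. Of a structure only the changing bonds, and which of them have an atom in common, decide on membership; 9 non-hydrogen atoms is the largest member's size.

The reactant is a single open chain of three carbons, with a methyl group at one end. C4, the carbon next to that methyl group, bears one hydrogen and the hydroxyl group whose oxygen is O8. It is a stereocentre. C2, its direct neighbour at the other end of the chain, bears three oxygens and no hydrogen: two hydroxyl groups and O6. O6 is the inner oxygen of a hydroperoxy group, joined on one side to C2 and on the other to a second oxygen that carries a hydrogen. The two reacting carbons are bonded to each other, and each holds one of the two reacting oxygens. C2-O6 breaks and C4-O8 breaks, while O8 takes up a new bond to C2 and O6 a new bond to C4. At the saddle point C2, O8, C4 and O6 make up a ring of four atoms. In the product, an isomer of the reactant, C2 bears three hydroxyl groups, C4 bears the hydroperoxy group through O6, and C4 is drawn with the opposite handedness.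

Electronic energies in the gas phase, barriers from the minimum at the reactant end of the path; both levels on geometries from B3LYP-D3(BJ)/def2-SVP. This step's barrier is 66.5 kcal/mol at B3LYP-D3(BJ)/def2-SVP and 70.9 kcal/mol at ωB97M-V/def2-TZVP: it moves by +4.4 kcal/mol. The 127 steps of its class computed alike show +3.4 kcal/mol in the median for that change, eight of ten between +0.9 kcal/mol and +5.3 kcal/mol: this step lies inside that span. For a next step of this class computed alike, add the class's median to its barrier at B3LYP-D3(BJ)/def2-SVP and allow 2.5 kcal/mol either way for the barrier at ωB97M-V/def2-TZVP: it held in eight of ten or more of these steps. Left as it stands, this step's 66.5 kcal/mol at B3LYP-D3(BJ)/def2-SVP lies 4.4 kcal/mol from its barrier at ωB97M-V/def2-TZVP; once the median is added the distance is 1.0 kcal/mol (the sum: 69.9 kcal/mol): within the allowance. This step is itself among the 127 steps counted.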